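The forecaster thought of a delocalised radical on seeing this reaction: `c1(cc2c(c(Cl)c1)c(c(C(=O)O)[nH]2)/[CH:1]=[CH:8]/[CH:4]c1ccccc1)Cl.O=S([CH:2]=[CH2:7])(c1ccccc1)=O>>c1c(Cl)cc(c2c(c(C(=O)O)[nH]c12)/[CH:1]=[CH:8]/[C@@H:4](c1ccccc1)[CH2:7][CH:2]S(=O)(c1ccccc1)=O)Cl`. What happens here is an attack of a carbon radical on an alkene with an acceptor group. In the drawing, C4 carries the phenyl ring, C7 is the methylene end of the phenyl vinyl sulfone, and C2 bears the sulfonyl group. C4-C7 is the new bond, and the product shows the unpaired electron on C2.

What has to be known before any height can be named? What the new bond costs, and what it pays back. The forecaster reasoned that the substrate was a very stabilised radical, spread over an allyl unit between a phenyl ring and the indole. It reasoned that forming the bond would sacrifice that delocalisation. The sulfonyl group was thought to be a weak radical stabiliser. The forecaster expected this loss to eat into the gain from turning a pi bond into a sigma bond.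

Was anything expected to help? To the forecaster, polar effects should help: a nucleophilic radical and an electron-poor alkene should be well matched, and charge transfer should lower the climb somewhat. The forecaster judged that these effects together would set the height of the climb.

And the geometry? It reasoned that a stabilised radical and a weak driving force would keep the forming C4-C7 bond on the short side of the range for radical additions.

What kind of numbers can test all this? The origin of both energies and geometries is a neural network potential, OrbMol v2. The scale is gas-phase electronic energy, from the complex of the two partners.

How high is the climb? The calculation arrives at a barrier of 22.5 kcal/mol. The blind forecast of 15.0 kcal/mol for the barrier lies 7.5 kcal/mol under the calculated value. The barrier starts from a single arrangement and conformer of the partners, and a lower one may exist.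

What does the step cost overall? Its energy balance is a 5.1 kcal/mol reaction energy, between the minima at either end.

Which lengths have to be looked at around the new bond? Three neighbouring bonds come next, with C7-C2 of length 1.32 Å at the reactant end, C8-C4 at 1.37 Å in the path's first minimum and C1-C8 at 1.40 Å at the reactant end of the path. Beside these stand C7-C2 at 1.37 Å at the saddle point, C8-C4 at 1.44 Å in the transition state and C1-C8 at 1.34 Å in the transition structure. Then come C7-C2 at 1.48 Å at the path's product end, C8-C4 at 1.50 Å at the path's end and C1-C8 at 1.33 Å in the path's last minimum.

What remains is the new bond itself, the one bond drawn as forming. The computed structures show a C4-C7 distance of 1.56 Å at the end of the path and C4-C7 at 2.07 Å in the transition structure. The forecast of 2.23 Å for C4-C7 is 0.16 Å longer than the calculated value. The potential was built to copy ωB97M-V/def2-TZVPD.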